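Two bonds to settle in `CC[S@@H+:7][Si-:1](c1ccco1)c1ccco1>>CC[S:7][SiH:1](c1ccco1)c1ccco1`: Si1-H7 forms and S7-H7 breaks. I look at the left side. S7 carries the ethyl group, H7 and a formal positive charge. Si1 carries two furan rings and a formal negative charge. On the right, the former H7 sits on Si1 and both formal charges are gone. S7 and Si1 are bonded on both sides of the arrow. So one hydrogen changes its partner, and I can name the step.

The step drawn here, read from left to right, is a shift of a hydrogen from sulfur to silicon in the Lewis adduct of a silylene with a single thiol molecule, the second half of the insertion into the S-H bond, computed in the gas phase.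

The saddle point and the minima on both sides were optimised at B3LYP-D3(BJ)/def2-SVP. Every other level I use is a single point on those structures. Now I have three questions. How high is the barrier? What is the reaction energy? How far from the first value does each other level put the barrier?

Energies are given in electronic energy at B3LYP-D3(BJ)/def2-SVP in the gas phase and a barrier is counted from the minimum at the reactant end of the path, unless something else is named.

I start with the level of the optimisation. The calculation gives a 15.3 kcal/mol barrier in electronic energy above the minimum at the reactant end of the path at B3LYP-D3(BJ)/def2-SVP in the gas phase. Beside it stands a reaction energy that comes to -42.5 kcal/mol in electronic energy between the minima at the two ends of the path at B3LYP-D3(BJ)/def2-SVP in the gas phase.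

I change the basis set next and keep the rest of the name. That brings me to B3LYP-D3(BJ)/6-31G(d). This single point puts the step at a 16.5 kcal/mol barrier in electronic energy above the minimum at the reactant end of the path at B3LYP-D3(BJ)/6-31G(d)//B3LYP-D3(BJ)/def2-SVP in the gas phase. The same structures yield a reaction energy that comes to -44.6 kcal/mol in electronic energy between the minima at the two ends of the path at B3LYP-D3(BJ)/6-31G(d)//B3LYP-D3(BJ)/def2-SVP in the gas phase. Set against B3LYP-D3(BJ)/def2-SVP, B3LYP-D3(BJ)/6-31G(d)//B3LYP-D3(BJ)/def2-SVP raises the barrier, counted from the minimum at the reactant end of the path, by 1.2 kcal/mol; both barriers are in electronic energy in the gas phase.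

Now I take B3LYP/def2-SVP. The climb comes out as a 13.7 kcal/mol barrier in electronic energy above the minimum at the reactant end of the path at B3LYP/def2-SVP//B3LYP-D3(BJ)/def2-SVP in the gas phase. The two ends of the path are linked by a reaction energy that comes to -44.5 kcal/mol in electronic energy between the minima at the two ends of the path at B3LYP/def2-SVP//B3LYP-D3(BJ)/def2-SVP in the gas phase. Set against B3LYP-D3(BJ)/def2-SVP, B3LYP/def2-SVP//B3LYP-D3(BJ)/def2-SVP lowers the barrier, counted from the minimum at the reactant end of the path, by 1.6 kcal/mol; both barriers are in electronic energy in the gas phase.

I stay with that name and pair it with the other basis set, B3LYP/6-31G(d). Here I get a 14.9 kcal/mol barrier in electronic energy above the minimum at the reactant end of the path at B3LYP/6-31G(d)//B3LYP-D3(BJ)/def2-SVP in the gas phase. For the whole step I get a reaction energy that comes to -46.6 kcal/mol in electronic energy between the minima at the two ends of the path at B3LYP/6-31G(d)//B3LYP-D3(BJ)/def2-SVP in the gas phase. Set against B3LYP-D3(BJ)/def2-SVP, B3LYP/6-31G(d)//B3LYP-D3(BJ)/def2-SVP moves the barrier, counted from the minimum at the reactant end of the path, by 0.4 kcal/mol: the two values count as about the same; both barriers are in electronic energy in the gas phase.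

Two other names remain, and they share a basis set. I take M06-2X/def2-TZVP first. Its single point has an 18.1 kcal/mol barrier in electronic energy above the minimum at the reactant end of the path at M06-2X/def2-TZVP//B3LYP-D3(BJ)/def2-SVP in the gas phase. Next comes a reaction energy that comes to -44.7 kcal/mol in electronic energy between the minima at the two ends of the path at M06-2X/def2-TZVP//B3LYP-D3(BJ)/def2-SVP in the gas phase. Set against B3LYP-D3(BJ)/def2-SVP, M06-2X/def2-TZVP//B3LYP-D3(BJ)/def2-SVP raises the barrier, counted from the minimum at the reactant end of the path, by 2.8 kcal/mol; both barriers are in electronic energy in the gas phase.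

The final one is ωB97M-V/def2-TZVP. The hydrogen shift now has an 18.6 kcal/mol barrier in electronic energy above the minimum at the reactant end of the path at ωB97M-V/def2-TZVP//B3LYP-D3(BJ)/def2-SVP in the gas phase. With it comes a reaction energy that comes to -45.6 kcal/mol in electronic energy between the minima at the two ends of the path at ωB97M-V/def2-TZVP//B3LYP-D3(BJ)/def2-SVP in the gas phase. Set against B3LYP-D3(BJ)/def2-SVP, ωB97M-V/def2-TZVP//B3LYP-D3(BJ)/def2-SVP raises the barrier, counted from the minimum at the reactant end of the path, by 3.3 kcal/mol; both barriers are in electronic energy in the gas phase.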